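Notes to self on this one. At the reactant end of the path every bond is still as drawn in the ketone on the left of the reaction: `C[C@@H:4]1[CH:7]=[C:9](c2cc(F)cc(F)c2)[CH2:6][C:1]1=[O:2]>>C/[CH:4]=[CH:7]\[C:9](c1cc(F)cc(F)c1)=[CH2:6].[C-:1]#[O+:2]`. The step drawn here, read from left to right, is a cheletropic loss of carbon monoxide from a cyclic ketone to a diene.

Walk round the ketone atom by atom. It is a five-membered carbocycle: C1, C4, C7, C9, C6, and back to C1. C1 is the carbonyl carbon, O2 is its oxygen, and its two ring neighbours are C4 and C6. C4 carries one hydrogen and a methyl group, and it is the one stereocentre of the molecule as drawn. C6 is a plain methylene. C7 carries one hydrogen and is joined to C9 by the ring's carbon-carbon double bond. C9 carries the aryl group, a phenyl ring with a fluorine atom at each of its two meta positions. So the carbonyl carbon has a methyl-bearing carbon on one side and a methylene on the other, with C7 next to C4 and C9 next to C6.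

Now the bond changes. Two bonds break, C4-C1 and C6-C1, and both of them end at C1. Every other change is a change of order between atoms that are already joined. C4-C7 rises to a double bond. C9-C6 rises to a double bond. C7-C9 drops to a single bond. C1-O2 is a double bond in the ketone and a triple bond in carbon monoxide, drawn with a formal minus charge on C1 and a formal plus charge on O2.

The organic product is the open-chain diene `[CH2:6]=[C:9](/[CH:7]=[CH:4]\C)c1cc(F)cc(F)c1`, and the small product is carbon monoxide `[C-:1]#[O+:2]`. In the diene, C6 is a terminal methylene, C9 holds the aryl group, C7 holds one hydrogen, and C4 holds the methyl group and one hydrogen. C4 is now an alkene carbon, and the C4-C7 double bond is drawn cis, with the methyl group and C9 on the same side. The aryl group stands on an inner carbon of the diene, and the methyl group on a terminal one. The five-membered ring is gone, and one molecule has become two, with C1 and O2 leaving as a pair.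

A bond's progress is the share made of its change in Wiberg bond order from end to end of the path; the energies, electronic, in the gas phase, at B3LYP-D3(BJ)/def2-SVP, count from the minimum at the reactant end of the path. 57.9 kcal/mol up to the saddle point, +31.5 kcal/mol from end to end of the path. The saddle point has C4-C1 at 2.14 Å (bond order 0.37) and C6-C1 at 2.17 Å (bond order 0.38). 61%: so far, on the mean, the two breaking bonds have come at the saddle point; over 333 steps of the class, computed alike, the median is 58%, and the middle eight tenths run from 56% to 60%: this step lies at the upper edge of that span, within a point of its end. Halved at the median of their reaction energies, +28.4 kcal/mol, these steps show a median of 57% at the saddle points of the less uphill half and of 58% in the other half: within a point of each other: in this class the two halves do not part; this step is of the more uphill half. Beside two other classes computed alike, from the most downhill on, each with its median reaction energy and the median of how far the bonds have come at its saddle points: a Diels-Alder reaction with an alkyne as the dienophile, 78 steps: -54.9 kcal/mol, 29%; a cycloreversion of a primary ozonide to a carbonyl oxide and a carbonyl compound, 32 steps: -10.1 kcal/mol, 54%; this step's class, 333 steps: +28.4 kcal/mol, 58%. Eight of ten or more of the steps of this step's class keep within 2 points of its median; allow for as much on a next step of the class. B3LYP-D3(BJ)/def2-SVP puts this step's reaction energy too high: on the same geometries ωB97M-V/def2-TZVP gives +26.6 kcal/mol. At ωB97M-V/def2-TZVP the median reaction energy for this step's class would be about +24 kcal/mol in place of +28.4 kcal/mol.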